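Question: for the step `[H]/[N:2]=[N:3]/C[CH:1](C(C)C)[OH:7]>>CC(C)[C:1](C[NH:3][NH2:2])=[O:7]`, how high is the barrier, how long are N3-H1 and O7-H7 at the transition state, and where along the way does that transition state lie?

On seeing the structures, the forecaster pictured a double transfer of hydrogen from the alcohol end of `[H]/[N:2]=[N:3]/C[CH:1]([OH:7])C(C)C` to its nitrogen-nitrogen double bond. The drawn structures give the bookkeeping. H7 leaves O7 and goes to N2, the terminal nitrogen. H1 leaves C1 and goes to N3, the inner nitrogen. A methylene group joins C1 to N3. The product is `CC(C)[C:1](=[O:7])C[NH:3][NH2:2]`. The reacting atoms C1, H1, N3, N2, H7 and O7 close a ring of six atoms at the transition state.

The forecaster reasoned that the shift of H7 between two heteroatoms would be the easy part and should run ahead of the other transfer. It nevertheless expected the bond from O7 to H7 to be stretched only a little at the saddle point. The forecaster judged the transfer of H1 to be the hard part, in the mistaken belief that the carbon-hydrogen bond would have no strongly polarising neighbour to help it, when in fact C1 bears the hydroxyl oxygen O7. It expected that bond to be past the midpoint of its breaking, and it guessed a still long contact between N3 and H1. For the barrier, the forecaster thought of cyclic group transfers that cleave a carbon-hydrogen bond through such a ring. It reasoned that the tether would help somewhat and that a release of energy in the step should pull the value down further. The forecaster argued that one hydrogen advanced and the other only starting would leave the transition state midway overall, so it guessed central.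

Now the computed saddle point, bond by bond. The optimised structure has N3-H1 at 1.56 Å at the transition state, with C1-H1 at 1.33 Å. On the new bond to the inner nitrogen, the forecast of 1.45 Å for N3-H1 was 0.11 Å too short, which counts as a hit. The hydroxyl hydrogen comes next: the calculation finds O7-H7 at 1.58 Å and N2-H7 at 1.09 Å. The forecast of 1.15 Å for O7-H7 was 0.43 Å too short.

How far has each bond come? A word on terms: by bond order is meant the Wiberg bond order in the IAO basis, by charge the IAO charge, at B3LYP-D3(BJ)/def2-SVP. For the pair around H7, O7-H7 has made 78% of its change in bond order at the transition state, and N2-H7 has made 76% of its change in bond order. For the pair around H1, C1-H1 has made 43% of its change in bond order, and N3-H1 has made 36% of its change in bond order. By this measure, the guess that C1-H1 would be past the midpoint of its breaking does not hold. Over all four, on average the four forming and breaking bonds stand at 58% of their change in bond order. As to the place of the saddle point, the blind forecast that the transition state would be central holds: this is a central transition state.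

The energy remains, and its convention is this: unless something else is named, an energy here is an electronic energy at ωB97M-V/def2-TZVP on geometries from B3LYP-D3(BJ)/def2-SVP in the gas phase, and a barrier is counted from the minimum at the reactant end of the path. The climb to the ring of six atoms comes out as a 55.6 kcal/mol barrier in electronic energy above the minimum at the reactant end of the path at ωB97M-V/def2-TZVP//B3LYP-D3(BJ)/def2-SVP in the gas phase. Against that number, the blind forecast of 32.0 kcal/mol for the barrier in electronic energy above the minimum at the reactant end of the path at ωB97M-V/def2-TZVP//B3LYP-D3(BJ)/def2-SVP in the gas phase was 23.6 kcal/mol too low.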